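`CC(=O)OCc1ccc(-[c:4]2[n:7][n:1][n:5](C)[n:6]2)o1`

A furan ring on carbon C4 and a methyl group on nitrogen N5 are the substituents next to the reacting atoms in `CC(=O)OCc1ccc(-[c:4]2[n:7][n:1][n:5](C)[n:6]2)o1>>CC(=O)OCc1ccc([C:4]#[N+:6][N-:5]C)o1.[N:7]#[N:1]`. As drawn, from left to right, this step is a loss of dinitrogen from a 2-substituted tetrazole to a nitrile imine. The tetrazole is a neutral five-membered ring of one carbon and four nitrogens, and its atoms run from C4 through N7, N1, N5 and N6 back to C4. C4 is the sole ring carbon, and its bond to the furan ring goes to a furan carbon next to the furan oxygen. The other furan carbon next to that oxygen bears a methylene group, whose oxygen belongs to an acetate ester. N7, N1 and N6 carry no substituent. Two bonds break: C4-N7 and N5-N1. These two bonds share no atom, and N7 and N1, which lie between them, are bonded to each other. Those two atoms leave as dinitrogen, drawn with N1-N7 as a triple bond. On the other side of the ring, N6 lies between C4 and N5, and these three atoms make up the open chain of the organic product. In that chain, C4-N6 is drawn as a triple bond. N6 bears a formal positive charge and N5 a formal negative charge, and the two charges cancel in a neutral molecule. The barriers told here are electronic energies, all at B3LYP-D3(BJ)/def2-SVP; nothing was optimised in a solvent model: the gas-phase geometries are kept, and the energy in such a model is computed on them as they are; the zero of every barrier is the reactant at its lowest located minimum. For this step the calculation gives a barrier of 43.6 kcal/mol in the gas phase and of 45.7 kcal/mol in a conductor-like polarizable continuum model of toluene, and the shift is +2.1 kcal/mol. With 274 steps of this class counted, the barrier shifts by a median of +1.7 kcal/mol, in eight of ten steps by +0.6 kcal/mol to +2.0 kcal/mol; this step belongs to those counted and lies above that span. When a further step of the class is taken up, the barrier in the conductor-like model of toluene is estimated as the one in the gas phase plus 1.7 kcal/mol, in most cases within 1.1 kcal/mol (so far does the span reach from its median); that margin is on the change of medium alone; at 1.1 kcal/mol the margin is over half of the median's 1.7 kcal/mol: the rule says which way the barrier shifts rather than how far. For the step at hand, 43.6 kcal/mol plus 1.7 kcal/mol gives 45.3 kcal/mol, and the calculation in the conductor-like model of toluene has 45.7 kcal/mol, so that 0.4 kcal/mol lies between the two, inside the margin; with nothing added the gap would be 2.1 kcal/mol; the margin goes by the span's longer side, so a step past the end that lies nearer the median may still be inside it.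

How often such an estimate holds was counted on some computed cases of the class; for further cases it may hold less often.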